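What happens to the nitrogen ring of the substrate when the cyclobutene meets it?

Begin with the drawing: `C(C[C@H](C(=O)O)NC(=O)[C@@H](NC(c1ccc(cc1)-[c:10]1[n:2][n:1][c:4]([n:9][n:8]1)C)=O)CN)(C)C.C1C[CH:5]=[CH:6]1>>c1c(ccc(c1)C(=O)N[C@@H](CN)C(N[C@@H](C(O)=O)CC(C)C)=O)[C@:10]12[C@H:6]3CC[C@H:5]3[C@:4]([N:1]=[N:2]1)([N:9]=[N:8]2)C`. The substrate holds a six-membered ring of four nitrogens and two carbons. C10 bears a benzene ring with an amide at its para position, and C4 bears a methyl group. Each of these two carbons sits between two ring nitrogens: C10 between N2 and N8, C4 between N1 and N9. In the cyclobutene, C5 and C6 are the doubly bonded pair, each with one hydrogen, and their neighbours in the ring are methylene groups.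

In the product, C10-C6 and C4-C5 are new bonds, C6-C5 falls to a single bond, and N1-N2 and N8-N9 rise to double bonds. The drawing shows a cycloaddition of an alkene to a tetrazine, as far as the bicycle that still holds nitrogen.

Now ask what the transition state looks like. C10 and C4 carry different groups, so how do the two new contacts compare? C10-C6 at the transition state, 2.18 Å, is longer than C4-C5, 2.11 Å. Set beside these stand C10-C6 measuring 1.55 Å at the product end and C4-C5 measuring 1.54 Å at the path's product end.

How far have the bonds changed at the transition state? A word on terms: GFN2-xTB provided both the charges and the Wiberg bond orders. The new contacts show a bond order of 0.27 for C10-C6 at the saddle point and a bond order of 0.32 for C4-C5. The alkene pair has a bond order of 1.52 for C6-C5. Around C10, the ring shows a bond order of 1.22 for N2-C10 and a bond order of 1.24 for C10-N8. Around C4, it shows a bond order of 1.22 for C4-N1 and a bond order of 1.23 for C4-N9. Between the nitrogens stand a bond order of 1.55 for N1-N2 and a bond order of 1.54 for N8-N9.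

Which partner gives electrons? The cyclobutene has given up electron density at the saddle point, and the substrate has taken up electron density at the saddle point.

How high is the step, and where does it end?

The neural network potential OrbMol v2 gave the energies and structures. The potential imitates ωB97M-V/def2-TZVPD. Geometries and energies both include a correction from a small network trained on related steps at the potential's target DFT level. For the energies, barriers are counted from the partners' complex, as gas-phase electronic energy. The computation yields an activation barrier of 15.3 kcal/mol. For the whole step it finds an energy of reaction of -23.0 kcal/mol from one end of the path to the other. The start is one located arrangement of the partners, in one conformer, which need not be the lowest.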